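`C=N[N:3](N)/[CH:6]=[CH:4]/C=O>>C=N[N@@+:3]1(N)[C@@H:4](C=O)[CH-:6]1` is the first reaction and `O=[C:9]1[NH:8]C[CH:5]=[CH:7][CH2:2]1>>O=[C:9]=[N:8]C[CH2:5][CH:7]=[CH2:2]` is the second reaction. Each arrow runs from one molecule to one molecule. The first drawing closes a ring and the second drawing opens one.

The first reaction starts from an open chain with no ring in it. Three nitrogen atoms stand in a row. The nitrogen at one end of the row is doubly bonded to a methylene carbon, and the nitrogen at the other end is an amino group. The middle nitrogen is N3. It holds three single bonds: one to each of the other two nitrogens and one to C6. C6 is doubly bonded to C4, and C4 carries a formyl group, with its carbon-oxygen double bond. The molecule is an alkene with nitrogen on one carbon and an aldehyde on the other. Seven hydrogens sit on it: two on the methylene carbon, two on the amino group, one on C6, one on C4 and one on the formyl carbon. No atom in the drawing carries a charge.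

One new bond forms, N3-C4. C6 stands between N3 and C4 in the chain, and the new bond joins those two directly. C6-C4 drops to a single bond. C6 stays attached to N3 and to C4, and the three atoms N3, C4 and C6 now make a closed ring. No bond breaks in the drawing, and every hydrogen stays on the atom that held it.

What is there at the end that was not there at the start is a three-membered ring holding one nitrogen and two carbons, and with it a pair of formal charges. N3 now has four bonds and a formal positive charge. C6 keeps one hydrogen and has a formal negative charge. The two charges sit on neighbouring ring atoms, and the molecule stays neutral overall. C4 keeps its hydrogen and its formyl group, and the product is drawn with C4 and N3 as stereocentres. The amino group, the group with the carbon-nitrogen double bond and the formyl group all come through the arrow unchanged.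

The level is ωB97M-V/def2-TZVP on geometries from B3LYP-D3(BJ)/def2-SVP in the gas phase throughout; each barrier is counted from the minimum at the reactant end of the path. A frequency calculation at B3LYP-D3(BJ)/def2-SVP gives the zero-point and thermal terms; the temperature is 298.15 K. For the first reaction, in kcal/mol: 86.2 in electronic energy, 83.2 with zero-point energy, 83.0 as an enthalpy, 83.7 as a free energy (harmonic, 1 atm), 83.7 as a free energy (low modes after Grimme, 1 M).

The second reaction starts from a ring of six atoms, a cyclic amide. C9 is the carbonyl carbon and N8 the amide nitrogen bonded to it, and N8 carries H8. N8 is bonded to a methylene carbon, and that carbon is bonded to C5. C5 is doubly bonded to C7, C7 is bonded to the methylene carbon C2, and C2 is bonded to C9. Seven hydrogens sit on this ring too: H8 on N8, two on the unlabelled methylene carbon, one on C5, one on C7 and two on C2. No atom carries a charge here either.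

Two bonds break and one forms. C9-C2 breaks, and the ring opens. N8-H8 breaks, and C5-H8 forms: the hydrogen passes from nitrogen to carbon. Three other bonds change order. C9-N8 rises to a double bond, C2-C7 rises to a double bond, and C7-C5 drops to a single bond. The atoms H8, N8, C9, C2, C7 and C5 are the reacting atoms, and at the transition state they form a ring of six atoms. The unlabelled methylene carbon is no member of that ring, even though it belongs to the ring of the reactant.

At the end the ring of the reactant is gone and an open chain stands in its place. One end of the chain is an isocyanate group: C9 sits between its oxygen and N8, doubly bonded to both. The other end is a terminal alkene, with C7 doubly bonded to C2. Between them lie the old methylene carbon, still on N8, and C5, which now holds two hydrogens, one of them the former H8. The carbon-carbon double bond has moved one position along the chain, and a new pair of double bonds stands at C9.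

The barrier of the second reaction, kind by kind, in kcal/mol: 89.7 (electronic energy), 84.9 (with zero-point energy), 84.6 (enthalpy), 85.6 (free energy, harmonic, 1 atm), 85.4 (free energy, low modes after Grimme, 1 M). Moving the standard state from 1 atm to 1 M leaves both free-energy barriers as they are: in each reaction one species goes in and one saddle point comes out. The low modes' treatment after Grimme moves the first reaction's barrier by 0.0 and the second's by -0.2 kcal/mol in the last step, apart from the standard state.

The first reaction builds a ring of three out of a chain; the second reaction takes a ring of six apart into a chain. The first reaction ends with two formal charges and the second reaction ends with none. Each product is an isomer of its reactant, and each keeps seven hydrogens. The first reaction holds four carbons, three nitrogens and one oxygen; the second reaction holds five carbons, one nitrogen and one oxygen. In the first reaction the one carbon-carbon double bond of the chain is gone at the end; in the second reaction a carbon-carbon double bond is still there at the end, in a new place. Each reactant has a carbonyl group, and only in the second reaction does the carbonyl carbon stand among the reacting atoms.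

Read side by side, in the second reaction a hydrogen is among the atoms whose bonds form or break, in the first reaction none is; both start from one molecule and end as one; the two are paired because their electronic barriers lie within 5.0 kcal/mol, their heavy atoms within three, they share no molecule and are not of one class. In electronic energy the second reaction's barrier is the higher by 3.5 kcal/mol, in free energy (low modes after Grimme, 1 M) by 1.7 kcal/mol: the gap has shrunk by 1.8 kcal/mol. Step by step, the first reaction's barrier less the second's changes by +1.8 with zero-point energy, by +0.1 on the way to enthalpy, by -0.3 on the way to free energy and by +0.2 kcal/mol in the last step: together +1.8 kcal/mol, from -3.5 kcal/mol in electronic energy to -1.7 kcal/mol in free energy (low modes after Grimme, 1 M); a plus raises the first reaction's barrier against the second's. Of the four steps zero-point energy moves the gap most; in 74 of every 100 pairs of this kind (a hydrogen at the changing bonds in one reaction alone; both from one molecule to one) drawn as this one is, computed alike, in which one step leads at all, the same step leads. Adding zero-point energy moves the second reaction's barrier by -4.8 and the first reaction's by -3.0 kcal/mol: the second reaction's step is the lower by 1.8 kcal/mol.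

N8-H8 sits in the ring of the second reaction as drawn, at the amide nitrogen next to the carbonyl carbon C9, and it breaks. Above 2,500 cm-1 the first reaction has seven modes in the reactant and seven at the saddle point, the second seven and six; in both the first count equals the number of bonds to hydrogen atoms; the second reaction has one such mode fewer at its saddle point and one bond to hydrogen that breaks, N8-H8; the first reaction has none fewer and none that breaks. Sorted into the stretches of the bonds to hydrogen and everything else, the modes above 2,500 cm-1 move the first reaction's barrier by -0.1 and the second's by -4.7 kcal/mol: the second reaction's part is the lower by 4.6 kcal/mol; all other modes together move the first's by -2.9 and the second's by -0.1 kcal/mol. For the open chain of the first reaction and the cyclic amide of the second, in this pair, as in 79 of 100 of its kind, the lower zero-point step is that of the reaction with a hydrogen among the atoms whose bonds form or break; here every pair of the kind is counted, whichever step leads, and only the two zero-point steps are compared. The modes above 2,500 cm-1 are the stretches of the bonds to hydrogen; in the second reaction the hydrogen whose bond breaks has no such stretch at the saddle point, and that stretch's zero-point energy comes off the barrier; of the 4.6 kcal/mol that the modes above 2,500 cm-1 put between the two zero-point steps, all other modes together take back 2.8 kcal/mol.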